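I read the drawings before anything else. One reactant is the aldehyde `C[CH:4]=[O:9]`. C4 carries a methyl group and a hydrogen, and it is double-bonded to O9. The other reactant is `[H]/N=[C:7]1\C(C)O[C:3]1=O`, a ring of four atoms. C3 is the ring carbonyl carbon, with the ring oxygen next to it. C7 is the neighbouring ring carbon, and it holds the double bond to the nitrogen outside the ring. The fourth ring atom is a carbon with a methyl group, placed between C7 and the ring oxygen.

Now the product, `[H]/N=[C:7]1/C(C)O[C:3](=O)[CH:4](C)[O:9]1`. It is a ring of six atoms. C4 and O9 stand between C3 and C7. That fixes the list of bonds. C4-C3 forms. C7-O9 forms. C3-C7 breaks. The double bond C4-O9 drops to a single bond. The four reacting atoms C3, C4, O9 and C7 make a ring of four atoms at the saddle point.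

What would one expect from the structures alone? The forecaster reasoned that the lone pair of O9 could approach C7. It thought that C3-C7 would be weakened by the small ring and by the neighbouring oxygen and nitrogen. The forecaster argued that stretching this bond should hand electron density to C3, which would then close on C4. It expected C3-C7 to be clearly stretched at the saddle point. The forecaster held that C4 would become a good partner for C3 only once O9 had begun to bond to C7. It therefore expected C4-C3 to be still long and less advanced than the breaking bond. For the barrier, the forecaster pictured one sigma bond and one pi system reorganising at once, and it guessed a demanding climb.

Now I look at the geometry. The calculation gives C4-C3 at 2.14 Å and C7-O9 at 1.99 Å and C3-C7 at 2.17 Å at the transition state. For the forming carbon-carbon bond, the forecast of 2.35 Å for C4-C3 came out 0.21 Å too long. For the breaking bond, the forecast of 2.05 Å for C3-C7 came out 0.12 Å too short, which counts as a hit.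

How far has each bond come? I need a yardstick: by bond order is meant the Wiberg bond order in the IAO basis, by charge the IAO charge, at B3LYP-D3(BJ)/def2-SVP on the data set's geometries. The calculation gives a C3-C7 bond order of 0.24 at the transition state, and C3-C7 has made 73% of its change in bond order. On the two new bonds, C4-C3 has made 34% of its change in bond order, and C7-O9 has made 27% of its change in bond order. Side by side, the bond order of C4-C3 at the transition state, 0.32, and that of C7-O9, 0.28, are about the same. The aldehyde double bond shows up with a C4-O9 bond order of 1.38 at the transition state. On breaking against forming: the blind forecast that C3-C7 would be further along than C4-C3 at the transition state holds: at the transition state, C4-C3 is less advanced than C3-C7. For the oxygen side, at the transition state, C7-O9 is less advanced than C3-C7. Averaging, the three forming and breaking bonds have made 45% of their change in bond order on average at the transition state, and this is a central transition state.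

Where does the charge sit in the four-atom ring? The calculation finds O9 with a charge of -0.50 e at the transition state, next to C7 with a charge of 0.30 e and C4 with a charge of 0.22 e.

Only now the energies. The convention: the level is B3LYP-D3/TZVP in the gas phase and the energies are given in electronic energy, unless something else is named; a barrier is counted from the separate reactants, each as the data set optimised it on its own. The energies are the RGD1 data set's own, at B3LYP-D3/TZVP; the set assigned the saddle point to this reaction with a trained classifier and reports no path followed from it at a DFT level; bond orders and charges are ours, at B3LYP-D3(BJ)/def2-SVP on the data set's geometries. How high is the climb? The calculation gives a barrier of 59.7 kcal/mol in electronic energy at B3LYP-D3/TZVP in the gas phase (above the separate reactants, each as the data set optimised it on its own). Held against that, the blind forecast of 38.0 kcal/mol for the barrier in electronic energy at B3LYP-D3/TZVP in the gas phase (above the separate reactants, each as the data set optimised it on its own) came out 21.7 kcal/mol too low. How do the two sides compare? The calculation gives a reaction energy of -28.7 kcal/mol in electronic energy at B3LYP-D3/TZVP in the gas phase (between the molecules of the two sides, each as the data set optimised it on its own). The way back from the six-membered ring then faces an 88.3 kcal/mol reverse barrier in electronic energy at B3LYP-D3/TZVP in the gas phase (above the product as the data set optimised it on its own).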